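Start with the drawing of the reactant, `[H]/N=C1\[C-:5](C)[C@@H:2](C)[N+:7]1=C`. It holds a ring of four atoms: C5, C2, N7 and the carbon that carries the exocyclic imine with its N-H bond. C5 is drawn with a negative charge and bears a methyl group. C2 next to it bears a methyl group and a hydrogen. N7 is drawn with a positive charge and carries an exocyclic methylene group through a double bond. So the two formal charges sit on ring atoms that both flank C2.

The product is `[H]/N=C(\[C:5](C)=[CH:2]/C)[N:7]=C`, an open chain. Reading the two drawings side by side, C2-N7 breaks and the ring is gone. C5-C2 rises to a double bond, so C5 and C2 end up as an alkene with a methyl group on each carbon. N7 keeps its methylene group and stays attached to the imine carbon, and both formal charges have vanished from the drawing.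

That leaves several things open which the drawings do not tell. How high is the climb to open the ring? Where on the way does the top lie? How long is C2-N7 on the way up, and what is left of it at the end? Do the bond changes come in one go or in separate phases?

Some conventions are needed to follow the path: the level is B3LYP-D3(BJ)/def2-SVP in the gas phase and the energies are given in electronic energy, unless something else is named; a barrier is counted from the minimum at the reactant end of the path. Also, the bond orders are of Wiberg's kind, in the IAO basis.

Walk from the reactant end and keep an eye on the ring bond between C2 and N7, the only one that has to be given up. On the way up, the calculation finds that 23% into the stretch of the path in which the bonds change, the electronic energy at B3LYP-D3(BJ)/def2-SVP in the gas phase stands at 13.5 kcal/mol above the minimum at the reactant end of the path; C2-N7 is 1.75 Å long (bond order 0.71).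

Where is the top from here? According to the calculation, the transition state lies at 36% of the stretch of the path in which the bonds change, and judged by how far the bond changes have come, the transition state is central. For the height of that top the calculation gives a barrier of 15.5 kcal/mol in electronic energy above the minimum at the reactant end of the path at B3LYP-D3(BJ)/def2-SVP in the gas phase. Energies taken on the same geometries with the second method give a barrier of 16.3 kcal/mol in electronic energy above the minimum at the reactant end of the path at ωB97M-V/def2-TZVP//B3LYP-D3(BJ)/def2-SVP in the gas phase.

Next comes the question of how the breaking bond is placed against that top. By the computed bond orders, C2-N7 is half changed at 42% of the stretch of the path in which the bonds change. As for the phases of the change, along the path the bonds change in one stage.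

What remains is the product end, where the thing to look at is the gap between C2 and N7 in the opened chain and the energy that goes with it. The calculation finds that 99% into the stretch of the path in which the bonds change, the electronic energy at B3LYP-D3(BJ)/def2-SVP in the gas phase stands at -10.5 kcal/mol above the minimum at the reactant end of the path; C2-N7 is 2.38 Å long (bond order 0.05).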